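At the reactant end of the path stand two molecules with all their drawn bonds intact. One of them, `COC[NH2+:4][BH3-:9]`, is the amine borane. N4 carries a formal positive charge and is bonded to H4, to a second hydrogen, to B9 and to a methoxymethyl group. B9 carries a formal negative charge and three hydrogens, one of them H9. The other molecule, `C/[N:1]=[CH:8]/c1ccco1`, is the imine. N1 bears a methyl group and is double-bonded to C8, and C8 bears one hydrogen and a furan ring, a five-membered ring with one oxygen atom.

The step as drawn is `COC[NH2+:4][BH3-:9].C/[N:1]=[CH:8]/c1ccco1>>COC[NH:4][BH2:9].C[NH:1][CH2:8]c1ccco1`. The step drawn here, read from left to right, is a transfer of two hydrogens from an amine borane to an imine. Two bonds form, H4-N1 and H9-C8. Two bonds break, H4-N4 and B9-H9. The double bond C8-N1 drops to a single bond. H4 and H9 start on N4 and B9, two atoms bonded to each other, and they go to N1 and C8, two atoms also bonded to each other. On the right of the drawing, the amine `C[NH:1][CH2:8]c1ccco1` has N1 bearing the former H4 and C8 bearing the former H9, while `[BH2:9][NH:4]COC` keeps N4 bonded to B9, with no formal charge on either atom. The furan ring, the methyl group and the methoxymethyl group keep their drawn bonds on both sides.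

The level is B3LYP-D3(BJ)/def2-SVP in the gas phase, the energies are given in electronic energy and a barrier is counted from the complex of the two partners, unless something else is named. Bond orders are Wiberg bond orders in the IAO basis and charges are IAO charges. The atoms to look at along the path are H4 and H9, with the bonds H4-N1 and H4-N4 at one and H9-C8 and B9-H9 at the other. In the calculation, 2% of the way along the stretch of the path in which the bonds change, the electronic energy at B3LYP-D3(BJ)/def2-SVP in the gas phase lies 11.6 kcal/mol above the complex of the two partners; H4-N1 measures 1.65 Å (bond order 0.15), H9-C8 measures 2.20 Å (0.03), H4-N4 measures 1.06 Å (0.74), B9-H9 measures 1.22 Å (0.94). The path has a single stage.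

Where does the transition state lie? The transition state is reached at 42% of the stretch of the path in which the bonds change. How far have the bond changes come there? Judged by how far the bond changes have come, the transition state is early. How high is the barrier? The computed climb is a barrier that comes to 23.2 kcal/mol above the complex of the two partners, in electronic energy at B3LYP-D3(BJ)/def2-SVP in the gas phase. Beside it stands a barrier that comes to 26.8 kcal/mol above the complex of the two partners, in electronic energy at ωB97M-V/def2-TZVP//B3LYP-D3(BJ)/def2-SVP in the gas phase.

The bonds to read at this saddle point are H4-N1 and H4-N4 at H4, and B9-H9 and H9-C8 at H9. On the computed path, 42% of the way along the stretch of the path in which the bonds change, the electronic energy at B3LYP-D3(BJ)/def2-SVP in the gas phase lies 23.2 kcal/mol above the complex of the two partners; H4-N1 measures 1.19 Å (bond order 0.55), H9-C8 measures 1.79 Å (0.19), H4-N4 measures 1.40 Å (0.35), B9-H9 measures 1.31 Å (0.72). At 42% of that stretch the path is not yet at its end: the energy there lies 40.1 kcal/mol above the minimum at the product end of the path. The computed step has a -16.9 kcal/mol reaction energy between the minima at the two ends of the path, in electronic energy at B3LYP-D3(BJ)/def2-SVP in the gas phase.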